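`O=[C:3]1[CH2:6][CH:1](Br)[CH2:8]1>>O=[C:3]=[CH2:6].Br[CH:1]=[CH2:8]`

`O=[C:3]1[CH2:6][CH:1](c2cccc(F)c2)[CH2:8]1>>O=[C:3]=[CH2:6].Fc1cccc([CH:1]=[CH2:8])c1`

The pair shown is made of two reactions of a single class: each time, from left to right as drawn, a [2+2] cycloreversion of a cyclobutanone to a ketene and an alkene.

One group is all that separates these two substrates: the bromo member has a bromine atom on C1, the 3-fluorophenyl member a 3-fluorophenyl ring on that same carbon. On the left-hand side of each reaction sits a single molecule, a cyclobutanone: a four-membered carbon ring with one ketone carbonyl. By the labels, the carbonyl carbon C3 is bonded to C6 and C8, and C1 closes the ring between C6 and C8. On the right-hand side sit two molecules, a ketene and an alkene. The ketene is built from C3 and C6, the alkene from C1 and C8. Bonds C6-C1 and C8-C3 are gone on the right. C6-C3 rises to a double bond in the ketene, and C1-C8 rises to a double bond in the alkene. The changed group sits directly on C1, one of the atoms whose bonds change: on a ring carbon on the left, on an alkene carbon on the right. The ketene carries none of it. In the 3-fluorophenyl member the aryl ring is bonded to C1 through one of its carbons, and the fluorine lies further off, on that ring.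

Reactants and products keep the structures optimised at B3LYP-D3(BJ)/def2-SVP, where their harmonic frequencies are computed as well; reaction energies are ranked with their signs, the more negative being the lower, and not ranked at 1.0 kcal/mol or less apart; the four reaction energies are computed at B3LYP-D3(BJ)/def2-SVP for the gas phase; a reaction energy is, for both members, the difference between the separate, relaxed molecules of the two sides, left-hand side subtracted from right-hand side; the conditions behind a free energy are an ideal gas at 1 atm for each molecule, and 298.15 K; two product molecules have more free motion than the one reactant had, and only the free energy counts that gain of entropy.

For the reaction energy in electronic energy the calculation returns 27.7 kcal/mol for the bromo member and 23.7 kcal/mol for the 3-fluorophenyl member: the 3-fluorophenyl member is lower in reaction energy by 4.0 kcal/mol.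

In free energy the bromo member shows a reaction energy of 11.5 kcal/mol, the 3-fluorophenyl member one of 7.7 kcal/mol: the 3-fluorophenyl member is lower in reaction energy by 3.8 kcal/mol.

The difference, the 3-fluorophenyl member's reaction energy less the bromo member's, is itself a reaction energy: that of a formal exchange, the 3-fluorophenyl member's reaction run forwards and the bromo member's run backwards.

The shifts from electronic energy to free energy are -16.2 kcal/mol (the bromo member) and -16.0 kcal/mol (the 3-fluorophenyl member): the difference goes from -4.0 kcal/mol to -3.8 kcal/mol, a change of 0.2 kcal/mol.

From 48 reactions of this class 49 pairs were formed and counted: a pair's difference changes by a median of 0.4 kcal/mol, against 16.2 kcal/mol for a reaction energy alone, both as sizes; in eight pairs out of ten the change is 0.7 kcal/mol or less; for the 38 pairs that can be ranked in electronic energy, the ranking in free energy is the same in 38, reversed in none and too close to call in none; this pair is one of the pairs counted for the class.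

If a further pair from the class is to be judged, carry the difference in electronic energy over unchanged; eight times out of ten the difference in free energy lies within 0.7 kcal/mol of that; the lower member stays the lower in 38 of 38 pairs that can be ranked; one reaction energy alone shifts by 16.2 kcal/mol in the median, at least double the 0.4 kcal/mol of a difference; the counts compare one setting with the other and give no verdict on the harmonic treatment.

Held against that rule, this pair's difference changes by 0.2 kcal/mol, within the rule's 0.7 kcal/mol; and the 3-fluorophenyl member keeps the lower reaction energy from electronic energy to free energy.

How often such an estimate holds was counted on some computed cases of the class; for further cases it may hold less often.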